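`COC(=O)c1ccc([C:7](=[CH2:6])[N-:3][N+:9]#[C:8]C)cc1>>COC(=O)c1ccc([C:7]2=[N:3][N:9]=[C:8](C)[CH2:6]2)cc1`

`C[C:8]#[N+:9][N-:3][C:7](C(F)(F)F)=[CH2:6]>>C[C:8]1=[N:9][N:3]=[C:7](C(F)(F)F)[CH2:6]1`

Read from left to right, both reactions drawn here are of one class: each is a 1,5-electrocyclisation of an N-vinyl nitrile imine.

The same five-atom chain reacts in the 4-(methoxycarbonyl)phenyl member and in the trifluoromethyl member: a methylene end, C6, double-bonded to C7, then N3, N9 and C8, with a methyl group on C8. As drawn, N3 carries the negative charge and N9 the positive one, and each molecule is an open chain, neutral overall. The new bond is C8-C6, which forms between the two ends of the chain, so a ring closes. Nothing is drawn as breaking. In the same step, N3-C7 rises to a double bond and C7-C6 drops to a single bond, while C8-N9 is drawn triple in the reactant and double in the product.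

The one group that differs sits on C7. In the 4-(methoxycarbonyl)phenyl member it is a benzene ring with a methyl ester at the position opposite C7; in the trifluoromethyl member it is a carbon bearing three fluorines. It stands directly on an atom whose bonds to N3 and C6 are redrawn, and that atom is next to C6, one end of the new bond.

Each product is a neutral five-membered ring with two neighbouring nitrogens. Its ring atoms are C7, N3, N9, C8 and C6, with C6 as the methylene between C7 and C8.

Either member's barrier starts from the reactant at its lowest located minimum; the numbers compared are barriers at B3LYP-D3(BJ)/def2-SVP in the gas phase; two barriers that lie 1.0 kcal/mol or less apart count as too close to call; both kinds of energy rest on the geometries computed at B3LYP-D3(BJ)/def2-SVP, and the harmonic frequencies are computed there too; a free energy here means 298.15 K and an ideal gas at 1 atm for every molecule.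

For the 4-(methoxycarbonyl)phenyl member the barrier in electronic energy is 17.2 kcal/mol, for the trifluoromethyl member it is 20.1 kcal/mol; the 4-(methoxycarbonyl)phenyl member's is the lower by 2.9 kcal/mol.

In free energy, the 4-(methoxycarbonyl)phenyl member has a barrier of 17.8 kcal/mol and the trifluoromethyl member one of 20.9 kcal/mol: the 4-(methoxycarbonyl)phenyl member has the lower barrier, by 3.1 kcal/mol.

The change from electronic energy to free energy moves the 4-(methoxycarbonyl)phenyl member's barrier by +0.6 kcal/mol and the trifluoromethyl member's by +0.8 kcal/mol; the trifluoromethyl member's barrier less the 4-(methoxycarbonyl)phenyl member's makes a gap of +2.9 kcal/mol before the change and of +3.1 kcal/mol after, a move of 0.2 kcal/mol.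

For the 86 pairs counted in this class, which 59 reactions make up, barriers move by 0.7 kcal/mol in the median, gaps by 0.4 kcal/mol, each taken without its sign; in eight of ten pairs the gap moves by 0.6 kcal/mol at most; the order that is called in electronic energy, in 41 pairs, stands in free energy in 30, is turned round in none and is too close to call in 11; the count takes in this pair too.

Should a further pair of this class come up, the gap in free energy is usually found within 0.6 kcal/mol of the gap in electronic energy; against a gap's 0.4 kcal/mol, a barrier's own median move is 0.7 kcal/mol: more, but not twice as much; these numbers leave aside how near the harmonic treatment comes to the truth.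

For this pair the gap's move is 0.2 kcal/mol: within the 0.6 kcal/mol that covers eight cases of ten; the order of the two holds, with the 4-(methoxycarbonyl)phenyl member the lower in electronic energy as in free energy.

How often such an estimate holds was counted on some computed cases of the class; for further cases it may hold less often.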